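How high is the barrier of this ring closure, and how far does that figure differ from one surrounding to another?

Take the groups on the reacting atoms one by one. In `CC(=O)/[CH:9]=[N+:4](/C)[O-:8]`, C9 carries an acetyl group and one hydrogen and is double-bonded to N4. N4 carries a methyl group and a formal positive charge, and its other neighbour, O8, carries a formal negative charge. In `CC(=O)O[CH:5]=[CH2:3]`, C5 and C3 are the two carbons of the vinyl group: C5 carries one hydrogen and the acetoxy group through its oxygen, and C3 is the methylene end. So the nitrone offers a chain of three atoms with C9 and O8 as its ends, and the vinyl acetate offers a double bond with C5 and C3 as its ends.

The product is `CC(=O)O[C@H:5]1[C@H:9](C(C)=O)[N:4](C)[O:8][CH2:3]1`. Its labels pair C9 with C5 and O8 with C3. Those two new bonds, C9-C5 and O8-C3, form in the same step, and a ring of five atoms closes: O8, N4, C9, C5 and C3. In the ring, C9 with its acetyl group stands next to C5 with its acetoxy group, and the methylene carbon C3 is bonded to O8. The carbon-nitrogen double bond and the carbon-carbon double bond are both gone from the drawing: C9-N4 drops to a single bond, and C5-C3 drops to a single bond. N4 ends with three single bonds, to the methyl group, C9 and O8, and the formal charges on N4 and O8 are gone. The acetyl, acetoxy and methyl groups each stay on the atom that carried them at the start.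

Between the two ends of this step lies one saddle point. In the calculation the reacting atoms there form a ring of five atoms, in an endo arrangement, and the carbonyl of the acetyl group on C9 is s-cis to the C9-N4 double bond.

Each number in a solvent rests on single points at the gas-phase geometries, in electronic energy at B3LYP-D3(BJ)/def2-SVP, and is set against the gas phase; the barrier is counted from the complex of the two partners; up to 0.5 kcal/mol counts as about the same. The calculation gives a barrier of 15.8 kcal/mol in the gas phase. With the conductor-like model, acetonitrile raises the barrier by 2.2 kcal/mol; toluene raises it by 1.1 kcal/mol. With SMD, acetonitrile raises the barrier by 1.8 kcal/mol; toluene raises it by 0.8 kcal/mol. For each solvent the two continuum models, the conductor-like one and SMD, give barriers within 0.5 kcal/mol of each other. By charge is meant the IAO charge. The labelled atoms are, as drawn, C9, N4 and O8 of the nitrone and C5 and C3 of the vinyl acetate: at them C9-C5 and O8-C3 form, and C9-N4 and C5-C3 each drop to a single bond. Signs aside, the labelled atoms bear 0.38 e less charge at the transition state than at the reactant end of the path. Of every 100 steps computed alike whose labelled atoms bear over 0.10 e less charge, signs aside, at the transition state, acetonitrile in the conductor-like model lowers the barrier in 31, leaves it about the same in 36 and raises it in 33: this step is one of the 33 with the higher barrier; in SMD acetonitrile raises this step's barrier.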